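Which bonds have to be made and broken in `C[C:5]#[N+:7][C-:6](c1ccccc1)[CH:2]=[CH2:1]>>C[C:5]1=[N:7][C:6](c2ccccc2)=[CH:2][CH2:1]1`? Take the drawing at its word and at nothing more. One new bond is marked: C5-C1 forms, between the carbon that bears the methyl group and the terminal carbon of the vinyl group. No bond is drawn as broken. C2-C1 drops to a single bond. C6-C2 rises to a double bond. C5-N7 goes from a triple bond in the left-hand drawing to a double bond in the right-hand one. On the left, N7 carries a formal plus charge and C6 a formal minus charge; on the right, both charges are gone. The phenyl group stays on C6 throughout, and the methyl group stays on C5. The open chain on the left runs C1, C2, C6, N7, C5, and its two ends are C1 and C5, so a ring closes. The ring that appears in the drawn product has five members.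

As drawn, from left to right, this step is a 1,5-electrocyclisation of a C-vinyl nitrile ylide.

A drawing holds no energies and no bond orders, so a sceptic has to ask for them one at a time. Two conventions come with every answer. Unless something else is named, an energy here is an electronic energy at B3LYP-D3(BJ)/def2-SVP in the gas phase, and a barrier is counted from the minimum at the reactant end of the path. Charges are IAO charges and bond orders are Wiberg bond orders in the IAO basis.

Start with the two ends of the chain, C5 and C1. How far apart do they stand, and at what energy? 1% into the stretch of the path in which the bonds change, the electronic energy at B3LYP-D3(BJ)/def2-SVP in the gas phase stands at 7.3 kcal/mol above the minimum at the reactant end of the path; C5-C1 is 2.78 Å long (bond order 0.13).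

Keep N7 in view as well: in both drawings it sits between C5 and C6. C2 likewise sits between C1 and C6 in both. So where does the transition state lie? The transition state lies at 32% of the stretch of the path in which the bonds change.

How high is that saddle point? The climb comes out as a barrier of 11.4 kcal/mol in electronic energy above the minimum at the reactant end of the path at B3LYP-D3(BJ)/def2-SVP in the gas phase. Beside it stands a barrier of 8.9 kcal/mol in electronic energy above the minimum at the reactant end of the path at ωB97M-V/def2-TZVP//B3LYP-D3(BJ)/def2-SVP in the gas phase.

And how far has the bond change come there? Judged by how far the bond change has come at the transition state, 25% (under 40% early, over 60% late), the transition state is early; the per cent of the stretch says where it lies on the way, which is another measure. The path runs in one stage.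

The new bond deserves a closer check. At what point of the stretch has C5-C1 reached its midpoint? C5-C1 is half changed at 52% of the stretch of the path in which the bonds change.

How does C5-C1 look past that midpoint? 74% into the stretch of the path in which the bonds change, the electronic energy at B3LYP-D3(BJ)/def2-SVP in the gas phase stands at 8.1 kcal/mol below the minimum at the reactant end of the path; C5-C1 is 1.95 Å long (bond order 0.80).

The point at 74% of that stretch is not the path's end: its energy stands 34.9 kcal/mol above the minimum at the product end of the path. The calculation gives a reaction energy in electronic energy between the minima at the two ends of the path at B3LYP-D3(BJ)/def2-SVP in the gas phase that comes to -43.0 kcal/mol. On the same geometries the more reliable ωB97M-V/def2-TZVP gives this step a reaction energy of -52.1 kcal/mol.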